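Student: In the break-up of `[NH2:9][CH:3](O)[CH2:1]C[N:7]=[O:5]`, what happens to each bond on the way, and where does the top of the hill lie?

Tutor: Begin with the bonds that have to be made and broken. C1-N7 forms and O5-H9 forms. C3-C1 breaks and N9-H9 breaks. That makes four bonds that are made or broken as drawn. To find them, read the labelled reactant `O[CH:3]([NH2:9])[CH2:1]C[N:7]=[O:5]`. C3 is the carbon that carries the hydroxyl group and the amino nitrogen N9, and N9 holds the hydrogen H9. C1 is the methylene group next to C3. One further methylene group links C1 to the nitroso nitrogen N7, which is doubly bonded to O5.

Now trace the atoms that take part: C3, C1, N7, O5, H9, N9, and round again to C3. The reacting atoms form a ring of six atoms at the transition state. On the product side there are two molecules. One is `[H]/[N:9]=[CH:3]\O`, where C3-N9 rises to a double bond. The other is `[OH:5][N:7]1C[CH2:1]1`, a ring of three atoms made of N7, C1 and the unlabelled methylene group, with the hydroxyl group O5-H9 on the nitrogen; here N7-O5 drops to a single bond.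

The structures leave several things open. Do the carbon skeleton and the hydrogen shift move at one time, or one after the other? Is there any resting place along the way? Where in the course of the bond changes does the transition state lie, and how high is it?

Two conventions are needed to read what comes next. For the bonds, the bond orders are of Wiberg's kind, in the IAO basis and the charges are IAO charges. For the energies, what follows is electronic energy at B3LYP-D3(BJ)/def2-SVP in the gas phase wherever nothing else is named, with each barrier counted from the minimum at the reactant end of the path.

On the question of a resting place, the path runs in one stage.

Now walk along it. At the middle of the bond changes, look at the carbon-carbon distance across C3 and C1, and at where H9 stands between N9 and O5: 50% into the stretch of the path in which the bonds change, the electronic energy at B3LYP-D3(BJ)/def2-SVP in the gas phase stands at 51.5 kcal/mol above the minimum at the reactant end of the path; C1-N7 is 2.04 Å long (bond order 0.34), O5-H9 is 1.60 Å long (0.14), C3-C1 is 2.34 Å long (0.40), N9-H9 is 1.06 Å long (0.75).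

Where is the top from here? The calculation finds that the transition state lies at 62% of the stretch of the path in which the bonds change. By its own count, judged by how far the bond changes have come, the transition state is central.

Past the top, the thing to watch is H9 again, along with the closing of the small ring at N7: 75% into the stretch of the path in which the bonds change, the electronic energy at B3LYP-D3(BJ)/def2-SVP in the gas phase stands at 45.8 kcal/mol above the minimum at the reactant end of the path; C1-N7 is 1.87 Å long (bond order 0.72), O5-H9 is 1.08 Å long (0.58), C3-C1 is 2.51 Å long (0.09), N9-H9 is 1.41 Å long (0.30).

Set the two points side by side yourself, bond by bond, and see which entries have moved between them.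

That leaves the sequence. For the carbon skeleton against the hydrogen's departure, the calculation finds that along the path C3-C1 changes before N9-H9. For the hydrogen's arrival at oxygen, along the path O5-H9 lags behind C3-C1.

Finally the height. For the path just followed the calculation gives a 53.2 kcal/mol barrier in electronic energy above the minimum at the reactant end of the path at B3LYP-D3(BJ)/def2-SVP in the gas phase. On the same geometries, a second calculation gives a 62.3 kcal/mol barrier in electronic energy above the minimum at the reactant end of the path at ωB97M-V/def2-TZVP//B3LYP-D3(BJ)/def2-SVP in the gas phase.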